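In `C[C:1](=[O:3])[CH:2]=[C:8]=[O:9].C[Si](C)(C)C[CH:7]=[O:4]>>C[Si](C)(C)C[C@H:7]1[O:3][C:1](C)=[CH:2][C:8](=[O:9])[O:4]1`, a methyl group and the ketone oxygen O3 sit on C1, C2 carries one hydrogen, and the ketene carbon C8 carries O9. On the aldehyde side, C7 carries O4, one hydrogen and a trimethylsilylmethyl group, with the silicon one carbon away from C7.

As drawn, from left to right, this step is a [4+2] cycloaddition of an alpha-oxoketene with a carbonyl compound to a 1,3-dioxin-4-one.

Two bonds form, O3-C7 and C8-O4. C7-O4 drops to a single bond, O3-C1 drops to a single bond, C2-C8 drops to a single bond, and C1-C2 rises to a double bond. The product ring has six atoms, two of them oxygen.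

The forecaster reasoned that O4 would attack the strongly electrophilic C8 and that O3 would capture C7 in the same motion. It reasoned that such a path would pay little distortion penalty and that the barrier would be low. It thought the silyl group too remote for more than a mild effect. It expected C7 to be a little less electrophilic than in the simplest aldehyde and the barrier to be a little higher than for that aldehyde. The forecaster reasoned that the high-energy ketene and the aldehyde would trade two pi bonds for two strong carbon-oxygen sigma bonds. It expected a strong release of energy and expected the lost ketene conjugation to keep that release moderate.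

How high is the climb? For the numbers, what follows is electronic energy at ωB97M-V/def2-TZVP on geometries from B3LYP-D3(BJ)/def2-SVP in the gas phase wherever nothing else is named, with each barrier counted from the separated molecules. The calculation finds a 0.7 kcal/mol barrier in electronic energy above the separated molecules at ωB97M-V/def2-TZVP//B3LYP-D3(BJ)/def2-SVP in the gas phase. The blind forecast of 12.0 kcal/mol for the barrier in electronic energy above the separated molecules at ωB97M-V/def2-TZVP//B3LYP-D3(BJ)/def2-SVP in the gas phase came out 11.3 kcal/mol too high. The same saddle point also carries a 7.3 kcal/mol barrier in electronic energy above the complex of the two partners at ωB97M-V/def2-TZVP//B3LYP-D3(BJ)/def2-SVP in the gas phase.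

Now the kinds of energy, one at a time. Zero-point energy comes in next, and the step shows a 2.9 kcal/mol barrier in electronic energy with zero-point energy above the separated molecules at ωB97M-V/def2-TZVP//B3LYP-D3(BJ)/def2-SVP in the gas phase.

The enthalpy of activation is the heat content of the saddle point minus that of the starting molecules, with the vibrational, rotational and translational energy and the pressure-volume term added to the electronic energy. Here the step has a 2.2 kcal/mol barrier in enthalpy above the separated molecules at ωB97M-V/def2-TZVP//B3LYP-D3(BJ)/def2-SVP in the gas phase.

Moving to free energy, the step shows a 15.8 kcal/mol barrier in free energy (harmonic, 1 atm) above the separated molecules at ωB97M-V/def2-TZVP//B3LYP-D3(BJ)/def2-SVP in the gas phase. Put as a shift, going from electronic energy to free energy (harmonic, 1 atm) at B3LYP-D3(BJ)/def2-SVP in the gas phase raises the barrier, counted from the separated molecules, by 15.1 kcal/mol. Low modes handled after Grimme bring a 16.8 kcal/mol barrier in free energy (low modes after Grimme, 1 atm) above the separated molecules at ωB97M-V/def2-TZVP//B3LYP-D3(BJ)/def2-SVP in the gas phase. A change of standard state brings a 13.9 kcal/mol barrier in free energy (harmonic, 1 M) above the separated molecules at ωB97M-V/def2-TZVP//B3LYP-D3(BJ)/def2-SVP in the gas phase. With both changes in place, the step has a 14.9 kcal/mol barrier in free energy (low modes after Grimme, 1 M) above the separated molecules at ωB97M-V/def2-TZVP//B3LYP-D3(BJ)/def2-SVP in the gas phase.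

That leaves where the step leads. The step shows a reaction energy of -23.8 kcal/mol in electronic energy between the minima at the two ends of the path at ωB97M-V/def2-TZVP//B3LYP-D3(BJ)/def2-SVP in the gas phase. It also has a reaction energy of -22.1 kcal/mol in electronic energy between the minima at the two ends of the path at B3LYP-D3(BJ)/def2-SVP in the gas phase. The two sides show a reaction energy of -31.8 kcal/mol in electronic energy between the separate, relaxed molecules of the two sides at ωB97M-V/def2-TZVP//B3LYP-D3(BJ)/def2-SVP in the gas phase. On the overall energy, the blind forecast of -27.0 kcal/mol for the reaction energy in electronic energy between the separate, relaxed molecules of the two sides at ωB97M-V/def2-TZVP//B3LYP-D3(BJ)/def2-SVP in the gas phase came out 4.8 kcal/mol too high.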